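`COC(=O)c1cccc(-[c:2]2[n:8][s:4][c:1](=O)[o:3]2)c1`

A benzene ring bearing a methyl ester group sits on C2 of the heterocycle in the reaction `COC(=O)c1cccc(-[c:2]2[n:8][s:4][c:1](=O)[o:3]2)c1>>COC(=O)c1cccc([C:2]#[N+:8][S-:4])c1.O=[C:1]=[O:3]`. As drawn, from left to right, this step is a loss of carbon dioxide from a 1,3,4-oxathiazol-2-one to a nitrile sulfide. The reactant consists of two rings joined by a carbon-carbon single bond: the benzene ring and a five-membered heterocycle. On the benzene ring, the ester group stands meta to the heterocycle, with its carbonyl carbon attached to the ring and its methoxy oxygen carrying the methyl group. Going round the heterocycle from the carbon that carries the aryl group, the atoms are C2, N8, S4, C1 and O3, and O3 is bonded back to C2. C1 carries an exocyclic carbonyl oxygen, which bears no label. None of the five heterocycle atoms carries a hydrogen. The product side has two molecules. One is carbon dioxide, built from C1, O3 and the carbonyl oxygen. The other is the nitrile sulfide, in which the aryl group sits on C2 and the atoms C2, N8 and S4 form an open chain with S4 at its end. The drawing places a formal positive charge on N8 and a formal negative charge on S4. Two bonds break: C2-O3 and S4-C1. The product side has no new bond between atoms that are apart in the reactant. C1-O3 rises to a double bond. C2-N8 is drawn as a triple bond in the nitrile sulfide. By reaction energy is meant the difference between the separate, relaxed molecules of the two sides; one set of geometries, optimised at B3LYP-D3(BJ)/def2-SVP, serves both levels; the energies are electronic, in the gas phase. For this step the calculation gives a reaction energy of 10.0 kcal/mol at B3LYP/def2-SVP and of 14.9 kcal/mol at B3LYP-D3(BJ)/def2-SVP: a shift of +4.9 kcal/mol. Over 261 counted steps of this class, the shift has a median of +4.8 kcal/mol, eight of ten from +4.5 kcal/mol to +5.3 kcal/mol; this step is among those counted and lies inside that span. On a further step of the class, add 4.8 kcal/mol to the value at B3LYP/def2-SVP, and the result estimates that step's reaction energy at B3LYP-D3(BJ)/def2-SVP, with a margin of 0.5 kcal/mol, as far as that span reaches from the median; such a margin covers the move from one level to the other and says nothing of the error left at the second. Worked on this step, 10.0 kcal/mol plus 4.8 kcal/mol makes 14.8 kcal/mol, against 14.9 kcal/mol at B3LYP-D3(BJ)/def2-SVP; the two values lie 0.1 kcal/mol apart, inside the margin.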